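In `[H]/N=[CH:6]\[C:7](=N\[H])[C:4](O)=[O:9]>>[H]/N=[CH:6]\[O:9][C:4](O)=[C:7]=N` the bond to be made is C6-O9 and the bond to be broken is C7-C6. This step is classed by the bonds that change in it: a carbon-oxygen bond forms, a carbon-carbon bond breaks, a carbon-carbon single bond becomes a double bond and a carbon-oxygen double bond becomes a single bond; the other members are steps that start from one molecule, taken from two public data sets and computed anew, that share this pattern. Of a structure only the changing bonds, and which of them have an atom in common, decide on membership; 10 non-hydrogen atoms is the largest member's size. The reactant is an open chain of three carbon atoms, C6, C7 and C4. C6 is one end of the chain: it carries one hydrogen and a double bond to an imine nitrogen, which bears a hydrogen of its own. C7, the middle atom, carries a second imine group and no hydrogen. C4 is the carbon of a carboxylic acid, with a hydroxyl group and the carbonyl oxygen O9. Between O9 and C6 stand two atoms, C4 and C7. At the saddle point the reacting atoms C4, C7, C6 and O9 form a ring of four atoms. In the same step, C4-C7 rises to a double bond and C4-O9 drops to a single bond. In the product O9 bridges C6 and C4. C6 now bears O9, a hydrogen and its imine group; C4 bears O9, the hydroxyl group and the double bond to C7; C7 bears two double bonds, one to C4 and one to its imine nitrogen. B3LYP-D3(BJ)/def2-SVP, gas phase, for energies, geometries and harmonic frequencies alike; in this class one molecule passes through the saddle point, and both barriers count from the minimum at the reactant end of the path. The energy that vibrations keep at absolute zero, the zero-point energy, differs between starting point and saddle point: that difference is added to the electronic barrier. This step's barrier goes from 83.5 kcal/mol in electronic energy to 80.3 kcal/mol with zero-point energy: by -3.2 kcal/mol. Counted over 244 of the class's steps, the correction has a median of -2.4 kcal/mol; the middle four fifths reach from -3.3 kcal/mol to -1.3 kcal/mol; the step told here lies inside that range. To estimate a further step of this class, take 2.4 kcal/mol off its electronic barrier and expect to be within 1.1 kcal/mol, as for at least four in five counted steps. On this step the rule predicts 81.1 kcal/mol, the calculation finds 80.3 kcal/mol, 0.8 kcal/mol away, inside the margin.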